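`COc1ccccc1[S@:7](=O)[O:9][CH2:5][C:8]#[CH:4]`

Look at the groups on the drawing. S7 carries an aryl ring with a methoxy group next to the point of attachment, a doubly bonded oxygen, and O9. From O9 a chain runs to the methylene carbon C5, on to the alkyne carbon C8, and out to the terminal alkyne carbon C4, which bears one hydrogen. The step as drawn is `COc1ccccc1[S@:7](=O)[O:9][CH2:5][C:8]#[CH:4]>>COc1ccccc1[S@@:7](=O)([CH:4]=[C:8]=[CH2:5])=[O:9]`.

As drawn, from left to right, this step is a [2,3] rearrangement of a propargyl sulfinate to an allenyl sulfone.

Comparing the two sides, C4-S7 forms and C5-O9 breaks. The sulfur atom and the far end of the alkyne are joined in the product, and the methylene carbon has lost its oxygen. The drawing also rewrites the bonds in between: C4-C8 is triple on the left and double on the right, C8-C5 is single on the left and double on the right, and O9-S7 is single on the left and double on the right.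

How long are the new bond and the old bond at the saddle point? In the calculation, the reacting atoms form a ring of five atoms there, with a single imaginary frequency of 175i cm-1 and lengths of 1.95 Å for C4-S7 and 1.54 Å for C5-O9 at the transition state. For comparison, the ends of the path have C5-O9 measuring 1.42 Å at the reactant end of the path and C4-S7 measuring 1.80 Å at the product end of the path.

The charges are IAO charges and the bond orders are of Wiberg's kind, in the IAO basis, at B3LYP-D3(BJ)/def2-SVP. Which of the two bonds has come further? At the transition state, C4-S7 is further along than C5-O9. In numbers, C4-S7 has made 80% of its change in bond order at the transition state, and C5-O9 has made 19% of its change in bond order. Which motion carries the imaginary mode? C4-S7 makes up 94% of the stretching of the two forming and breaking bonds in the imaginary mode, and C5-O9 makes up 6% of the stretching of the two forming and breaking bonds in the imaginary mode.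

What of the carbon chain and the sulfur-oxygen link? The saddle point has a bond order of 1.16 for C8-C5 at the transition state, a bond order of 2.10 for C4-C8 and a bond order of 0.83 for O9-S7.

Where does charge go as sulfur takes on its new carbon? The sulfur end pairs a charge of 1.24 e on S7 at the reactant end of the path with a charge of 1.65 e on S7 at the transition state. The carbon end pairs a charge of -0.22 e on C4 at the reactant end of the path with a charge of -0.35 e on C4 at the transition state.

Where between the two ends does all this leave the saddle point? The two forming and breaking bonds have made 49% of their change in bond order on average, and the transition state is central.

That leaves the energy: how high is the climb, and where does the step end? The level is ωB97M-V/def2-TZVP//B3LYP-D3(BJ)/def2-SVP in the gas phase and the energies are given in electronic energy, unless something else is named; a barrier is counted from the minimum at the reactant end of the path. The climb comes out as a 27.4 kcal/mol barrier at ωB97M-V/def2-TZVP//B3LYP-D3(BJ)/def2-SVP in the gas phase, in electronic energy, above the minimum at the reactant end of the path. The step ends with a -13.2 kcal/mol reaction energy at ωB97M-V/def2-TZVP//B3LYP-D3(BJ)/def2-SVP in the gas phase, in electronic energy, between the minima at the two ends of the path.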